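`C/[N:2]=[C:4](\c1ccccc1Cl)[O:7][c:3]1ccccc1>>C[N:2]([C:4](c1ccccc1Cl)=[O:7])[c:3]1ccccc1`

`C/[N:2]=[C:4](\c1ccc(C#N)cc1)[O:7][c:3]1ccccc1>>C[N:2]([C:4](c1ccc(C#N)cc1)=[O:7])[c:3]1ccccc1`

Taken from left to right as drawn, each of the two reactions is a Chapman rearrangement.

Both members share one reacting core. On the left-hand side of each reaction stands a molecule in which C4 carries a double bond to N2 and a single bond to O7; N2 bears a methyl group, and O7 is joined to C3 of a phenyl ring. On the right-hand side stands an amide: N2 bears the methyl group, the phenyl ring through C3, and C4, and C4 carries a double bond to O7. The changes are the same in the two reactions. The N2-C3 bond is new on the right-hand side, and the C3-O7 bond is gone. O7-C4 rises to a double bond, and C4-N2 drops to a single bond. One group differs between the members: the aryl ring on C4. In the 2-chlorophenyl member it is a 2-chlorophenyl group, with the chlorine atom on the ring carbon adjacent to the carbon bonded to C4. In the 4-cyanophenyl member it is a 4-cyanophenyl group, with the cyano group on the ring carbon opposite that carbon. On both sides of each reaction this ring is bonded directly to C4, an atom whose bonds change, and it is bonded to none of N2, O7 or C3. The chlorine atom and the cyano group stand further off, on that ring.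

The same structures, optimised at B3LYP-D3(BJ)/def2-SVP, are used for both kinds of energy, and the harmonic frequencies come from that level; one definition serves both members: right-hand side less left-hand side, taken between the reactant and the product, each at its lowest located minimum; reaction energies are ranked with their signs, the more negative being the lower, and not ranked at 1.0 kcal/mol or less apart; neither the level nor the medium changes: each number is a reaction energy at B3LYP-D3(BJ)/def2-SVP in the gas phase; free energy is meant at 298.15 K, with each molecule as an ideal gas at 1 atm. In electronic energy, -22.1 kcal/mol is computed as the reaction energy of the 2-chlorophenyl member, -22.6 kcal/mol as that of the 4-cyanophenyl member; the two differ by 0.5 kcal/mol: too close to call. The 2-chlorophenyl member's reaction energy in free energy amounts to -20.5 kcal/mol, the 4-cyanophenyl member's to -22.3 kcal/mol, so that the 4-cyanophenyl member lies 1.8 kcal/mol lower. On paper, the 4-cyanophenyl member's reaction forwards and the 2-chlorophenyl member's backwards add up to an exchange, whose energy is the 4-cyanophenyl member's reaction energy less the 2-chlorophenyl member's. Between electronic energy and free energy the shifts in reaction energy are +1.6 kcal/mol for the 2-chlorophenyl member, +0.3 kcal/mol for the 4-cyanophenyl member; the difference was -0.5 kcal/mol and becomes -1.8 kcal/mol: a change of 1.3 kcal/mol. From 132 reactions of this class 178 pairs were formed and counted: by size, reaction energies shift by 1.0 kcal/mol in the median and differences change by 0.5 kcal/mol; eight in ten differences change by no more than 0.9 kcal/mol; a lower member can be named in electronic energy in 67 pairs: in free energy the same member is lower in 55, the other in none, and the call is too close in 12; the pairs counted for the class include this pair. If a pair is a new one of this class, the difference in free energy can be put equal to the one in electronic energy, a rule that is off by 0.9 kcal/mol or less eight times out of ten; in 55 of the 67 ranked pairs the lower member stays the same; one reaction energy alone shifts by 1.0 kcal/mol in the median, at least double the 0.5 kcal/mol of a difference; the 0.9 kcal/mol reflects how the differences scatter, not how accurate the harmonic treatment is. For this pair the rule is off by 1.3 kcal/mol, a miss outside the 0.9 kcal/mol that covers eight pairs in ten; and a ranking is possible in free energy (the 4-cyanophenyl member lower) but not in electronic energy.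

How often such an estimate holds was counted on some computed cases of the class; for further cases it may hold less often.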